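`[Pd:2](<-[P:1](C(C)(C)C)(c1c(-c2ccccc2)cccc1)C(C)(C)C)([Br:6])[C@@H:3]([CH2:4]c1cnn2c(cc(nc21)-c1ccccc1)NCc1cnccc1)C(OC)=O`

The organic partner is a methyl ester whose alpha carbon, C3, is bonded to Pd2. The neighbouring carbon, C4, carries a fused heteroaromatic ring system bearing a phenyl group and an amino group, and a pyridine ring hangs from that amino nitrogen through a methylene group. The step reads `[Pd:2](<-[P:1](C(C)(C)C)(c1c(-c2ccccc2)cccc1)C(C)(C)C)([Br:6])[C@@H:3]([CH2:4]c1cnn2c(cc(nc21)-c1ccccc1)NCc1cnccc1)C(OC)=O>>[PdH:2]<-1([Br:6])(<-[CH:4](c2cnn3c(NCc4cnccc4)cc(-c4ccccc4)nc23)=[CH:3]1C(=O)OC)<-[P:1](C(C)(C)C)(C(C)(C)C)c1c(cccc1)-c1ccccc1`. In kind, the step is a beta-hydride elimination at palladium. An arrow marks a ligand atom that lends electrons to the metal, and arrows from neighbouring carbons stand for one side-on hold. A neural network potential named OrbMol v2 provided energies and structures. In the starting complex Pd2 holds a biphenylyl di-tert-butylphosphine and bromide. At the start H4 and C4 are held by Pd2 in an agostic contact that is not drawn. By the drawing, Pd2-H4 forms, and C4-H4 breaks; C4 joins Pd2 as part of the bound alkene. The bound alkene ends with its two groups on opposite sides of the double bond. On Pd2, C3 lies opposite P1 at the start and the former H4 opposite Br6 at the end; rearranged forms were not computed.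

The forecast came first, made from the drawing, the type of step and a note on the start, with no number in view. The forecaster reasoned that the agostic contact had already paid much of the cost of bringing the hydrogen to the metal, leaving only a small remaining transfer. The bulk of the phosphine kept the metal low-coordinate and the site open, and the bromide opposite the incoming hydrogen was judged a comfortable partner for the hydride. The ester on C3 was thought to strengthen the bond from C3 to the metal and make C3 a reluctant alkene partner, though its place opposite phosphorus offset part of this. The electron-rich ring system on C4 was expected to steady developing positive character there and ease the stretching of C4-H4. The forecaster settled on a modest barrier and a saddle point late in metal-hydrogen terms, with Pd2-H4 almost a full hydride bond and C4-H4 well stretched.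

OrbMol v2 approximates ωB97M-V/def2-TZVPD; a small network trained at this level on similar steps corrected its electronic energies. Zero-point energy is missing from the electronic energies, and a hydrogen moves in this step. Numbers mean gas-phase electronic energy, measured from the first minimum. The calculation shows a climb of 3.2 kcal/mol to the saddle point. The barrier rests on a single initial conformer. End minus start comes to -0.2 kcal/mol, and the two count as level. For the barrier the forecast stood at 5.5 kcal/mol, 2.3 kcal/mol too high.

Where does the hydrogen sit at the transition state? C4-H4 is 1.19 Å before the step and 1.67 Å at the saddle. The guess of 1.50 Å for C4-H4 at the saddle point proved 0.17 Å too short. Pd2-H4 goes from 1.55 Å at the saddle to 1.50 Å after the step. The guess of 1.60 Å for Pd2-H4 in the transition structure was 0.05 Å too long. The carbon framework moves with it. Pd2-C4 is 2.34 Å before the step and 2.29 Å at the transition state. Pd2-C3 is 2.03 Å before the step, 2.15 Å at the saddle and 2.34 Å after the step. C3-C4 goes from 1.48 Å before the step to 1.40 Å in the transition structure and to 1.36 Å after the step. The remaining ligands on the metal respond as well. At the transition state Pd2-P1 is 2.36 Å; it is 2.42 Å before the step and 2.30 Å after the step. Pd2-Br6 measures 2.54 Å at the transition state, against 2.48 Å before the step and 2.58 Å after the step.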